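What barrier and what transition state belong to the step `CC(C)[C:6]#[N+:1][O-:2].C1CC1[C:5]#[CH:7]>>CC(C)[c:6]1[n:1][o:2][c:5](C2CC2)[cH:7]1`?

The forecaster could see the structures, the changing bonds, the level and the medium, and it could see no number of the calculation.

The step drawn here, read from left to right, is a 1,3-dipolar cycloaddition of a nitrile oxide to an alkyne.

Partner A is `CC(C)[C:6]#[N+:1][O-:2]`, which bears N1, O2 and C6, and partner B is `[CH:7]#[C:5]C1CC1`, which bears C5 and C7.

N1 and C6 share a triple bond in partner A, with a formal positive charge on N1 and a formal negative charge on O2. C5 and C7 share the triple bond of partner B, and C7 is the terminal carbon. In the drawn product C6 carries the isopropyl group, C5 carries the cyclopropyl group and C7 carries one hydrogen. C6-C7 and O2-C5 are the two bonds that form, and they close a five-membered ring of C6, N1, O2, C5 and C7.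

The forecaster judged both substituents to be simple alkyl groups and neither partner to be strongly polarised. It reasoned that the frontier orbitals would match only in a mediocre way. It expected a barrier above what an electron-poor alkyne would give, counted from the complex of the two partners. For the geometry the forecaster expected C6-C7 to be the shorter of the two distances. It reasoned that O2-C5 would be the longer one, being the weaker and more electrostatically governed interaction. It expected both distances to stand far from the final bond lengths. The forecaster reasoned that the step would be strongly exothermic because an aromatic ring would form. It concluded that the transition state should lie early on the path.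

Now to the calculation. In the computed profile, the path runs in one stage. Unless something else is named, barriers are counted from the complex of the two partners and given in electronic energy, in the gas phase, at ωB97M-V/def2-TZVP//B3LYP-D3(BJ)/def2-SVP. The height of the climb comes next.

With the saddle point and the minima on both sides kept as optimised at B3LYP-D3(BJ)/def2-SVP, the barrier in electronic energy above the complex of the two partners in the gas phase comes to 17.7 kcal/mol at B3LYP-D3(BJ)/def2-SVP, 16.4 kcal/mol at B3LYP/6-31G(d), 18.4 kcal/mol at B3LYP-D3(BJ)/def2-TZVP, 21.3 kcal/mol at M06-2X/6-31G(d) and 20.7 kcal/mol at ωB97M-V/def2-TZVP. The blind forecast of 14.0 kcal/mol for the barrier in electronic energy above the complex of the two partners at ωB97M-V/def2-TZVP//B3LYP-D3(BJ)/def2-SVP in the gas phase turned out 6.7 kcal/mol too low.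

For the whole step the calculation has a reaction energy of -78.5 kcal/mol between the minima at the two ends of the path, in electronic energy at ωB97M-V/def2-TZVP//B3LYP-D3(BJ)/def2-SVP in the gas phase.

The next question is what it costs to distort each molecule into its shape at the saddle point. The electronic distortion energy of partner B at B3LYP-D3(BJ)/def2-SVP in the gas phase, 5.5 kcal/mol, is smaller than that of partner A, 15.6 kcal/mol. Against that cost stands an electronic interaction energy of -11.0 kcal/mol between the two distorted partners at the transition state at B3LYP-D3(BJ)/def2-SVP in the gas phase. On the frontier orbitals, the gap from the HOMO of partner B to the LUMO of partner A at B3LYP-D3(BJ)/def2-SVP, 7.4 eV, is smaller than the gap from the HOMO of partner A to the LUMO of partner B at B3LYP-D3(BJ)/def2-SVP, 7.7 eV.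

The geometry of the saddle point answers the question on the two forming bonds. The optimised structure has C6-C7 measuring 2.19 Å at the transition state. The forecast of 2.25 Å for C6-C7 turned out 0.06 Å too long, which counts as a hit. The oxygen-carbon contact comes with O2-C5 measuring 2.45 Å, and the forecast of 2.55 Å for O2-C5 turned out 0.10 Å too long, which counts as a hit. How far do these two bonds still have to go? They finish with C6-C7 measuring 1.43 Å at the product end of the path and O2-C5 measuring 1.35 Å.

Distances are one measure of progress, and bond orders are another. Bond orders are Wiberg bond orders in the IAO basis and charges are IAO charges, at B3LYP-D3(BJ)/def2-SVP. The transition state carries a C6-C7 bond order of 0.27 at the transition state and an O2-C5 bond order of 0.17. Among the bonds already present, the same structure has an N1-O2 bond order of 1.41, a C6-N1 bond order of 2.13 and a C7-C5 bond order of 2.58. On the scale of bond order, C6-C7 has covered 22% of the way to its product bond order, and O2-C5 has covered 14% of the way to its product bond order. For the pair, on average the two forming bonds stand at 18% of their change in bond order, and the structure has a synchronicity of 0.80 at the transition state.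

On the position of the saddle point along the path, the blind forecast that the transition state would be early holds: the saddle point is early.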